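The bonds to be made and broken, named by their atom labels, can be read from the reaction as drawn: `[CH:7]#[N+:1][NH-:5].CN(C)[CH:2]=[CH2:8]>>CN(C)[C@@H:2]1[NH:5][N:1]=[CH:7][CH2:8]1`. The step drawn here, read from left to right, is a 1,3-dipolar cycloaddition of a nitrile imine to an alkene.

Which atoms become joined? Two bonds form, C7-C8 and N5-C2, and each of them runs from one molecule to the other. As drawn, no bond breaks outright. The bonds already present that change are C7-N1 and C8-C2.

What does the nitrile imine bring to these bonds? The nitrile imine `[CH:7]#[N+:1][NH-:5]` is a chain of three heavy atoms, C7, N1 and N5. C7 carries one hydrogen and is triply bonded to N1. N1 bears the formal positive charge. N5 bears the formal negative charge and one hydrogen. The two ends of the chain, C7 and N5, are the atoms that take up the new bonds.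

What does the alkene bring? The alkene `CN(C)[CH:2]=[CH2:8]` has its double bond between C2 and C8. C2 carries the dimethylamino group and one hydrogen, and C8 is a methylene end. C7 therefore meets the methylene end, and N5 meets the carbon with the dimethylamino group.

What becomes of the bonds already there? C8-C2 drops to a single bond. C7-N1, drawn triple in the reactant, is drawn double in the product. At the saddle point the reacting atoms form a ring of five atoms.

What is new in the product? The product `CN(C)[C@@H:2]1[NH:5][N:1]=[CH:7][CH2:8]1` contains a five-membered ring with two adjacent nitrogen atoms, and it is drawn with no formal charges. C2 is now a stereocentre, drawn with one configuration, and it bears the dimethylamino group, one hydrogen and the new bond to N5.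

Both barriers are electronic energies in the gas phase, counted from the complex of the two partners, on geometries from B3LYP-D3(BJ)/def2-SVP. From the separated molecules this step's barrier at B3LYP/def2-SVP reads 6.0 kcal/mol; they first bind to a complex 2.9 kcal/mol below them, and from that complex the barriers here are counted. One caution: in a basis of this size each partner borrows the other's basis functions once the two are close, which lowers the complex and the transition state by a few kcal/mol against the separated molecules (basis-set superposition).

This step's barrier is 8.9 kcal/mol at B3LYP/def2-SVP and 7.6 kcal/mol at B3LYP-D3(BJ)/def2-SVP: it moves by -1.3 kcal/mol. Over 285 steps of the class, computed alike, that change has a median of -2.2 kcal/mol; its middle eight tenths run from -3.2 kcal/mol to -1.2 kcal/mol: this step lies inside that span. The barrier at B3LYP/def2-SVP with the class's median added came within 1.0 kcal/mol of the barrier at B3LYP-D3(BJ)/def2-SVP in eight of ten or more of these steps: allow for as much on a next step of the class. For this step too the sum came within the allowance: 6.7 kcal/mol, 0.9 kcal/mol from its barrier at B3LYP-D3(BJ)/def2-SVP; without the median added the miss is 1.3 kcal/mol; this step is itself among the 285 steps counted.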